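In `c1coc([C:4]2=[CH:9][CH2:12][CH2:5][CH:13]=[CH:3]2)c1.O=C1OC(=O)[CH:1]=[CH:11]1>>c1coc(-[c:4]2[cH:3][cH:13][cH:5][cH:12][cH:9]2)c1.O=C1OC(=O)[CH2:1][CH2:11]1`, the bonds to be made are H12-C11 and H5-C1, and those to be broken are H12-C12 and C5-H5. The step drawn here, read from left to right, is a transfer of two hydrogens from a dihydroarene to an alkene, drawn as one step. The reactant side holds a six-membered carbocycle, `[CH:13]1=[CH:3][C:4](c2ccco2)=[CH:9][CH2:12][CH2:5]1`, with a furan ring on C4, and maleic anhydride, `O=C1[CH:11]=[CH:1]C(=O)O1`, a five-membered ring. The product side holds `[cH:5]1[cH:13][cH:3][c:4](-c2ccco2)[cH:9][cH:12]1`, in which the six-membered ring is a benzene ring linked through C4 to the furan, and succinic anhydride, `O=C1[CH2:11][CH2:1]C(=O)O1`. C4-C9 and C13-C3 are the two double bonds of the carbocycle, conjugated through the single bond between C4 and C3. C12 and C5, bonded to each other, are its two methylene carbons, and each carries two hydrogens, H12 being one of those on C12 and H5 one of those on C5. On the product side each of these two is a ring carbon with one hydrogen, and C12-C5, C12-C9 and C5-C13 gain double-bond character in the benzene ring. In maleic anhydride, C1 and C11 are the two alkene carbons, each with one hydrogen and one carbonyl group. C11-C1 drops to a single bond. In succinic anhydride both are methylene carbons, each beside its carbonyl group. The hydrogens H12 and H5 stand on neighbouring carbons in the carbocycle and again on neighbouring carbons in the product anhydride. Throughout this class two molecules become two others; everything here is at B3LYP-D3(BJ)/def2-SVP in the gas phase, the geometries and harmonic frequencies too; both reaction energies are taken between the separate, relaxed molecules of the two sides, the reactant side's energy being taken off the product side's; 298.15 K, every species an ideal gas at 1 atm. A correction of +0.1 kcal/mol leads from this step's reaction energy of -39.0 kcal/mol in electronic energy to -38.9 kcal/mol in free energy. The correction splits into +0.8 kcal/mol from zero-point energy and thermal enthalpy and -0.7 kcal/mol from the entropy term. Class aside, over 2,071 computed steps in which two molecules become two others, none larger than 23 non-hydrogen atoms, the median of the corrections is +1.9 kcal/mol and four in five fall between +0.1 kcal/mol and +3.7 kcal/mol; so a step of no known class is estimated by its electronic reaction energy plus 1.9 kcal/mol, with 1.8 kcal/mol as the margin. A step run backwards has the opposite correction, though, so that estimate holds only for steps like those counted. +1.2 kcal/mol is the median correction of 42 counted steps of this one class; four in five of them lie from +0.2 kcal/mol to +1.7 kcal/mol; the step told here stands under that range. To estimate the reaction energy in free energy of a further step of this class, add 1.2 kcal/mol to its electronic reaction energy and allow 1.0 kcal/mol, as far as that range reaches from the median; the margins told here describe the correction's spread, not the reaction energy's accuracy. On this step the coarser rule gives -37.1 kcal/mol against -38.9 kcal/mol computed: 1.8 kcal/mol apart, inside the coarser rule's margin of 1.8 kcal/mol. With the class's median instead, -39.0 kcal/mol plus 1.2 kcal/mol makes -37.8 kcal/mol, 1.1 kcal/mol away from the computed -38.9 kcal/mol, outside the class's margin of 1.0 kcal/mol; of the two the class's rule lands nearer.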